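`CN1[CH2:9][CH:7]=[C:1](c2ncco2)[CH2:4]1`

In the structures of this step a methyl group stands on the ring nitrogen and an oxazole ring on C1: `CN1[CH2:9][CH:7]=[C:1](c2ncco2)[CH2:4]1>>Cn1[cH:9][cH:7][c:1](-c2ncco2)[cH:4]1.[H][H]`. The step drawn here, read from left to right, is a loss of dihydrogen from a five-membered ring (a 1,4-elimination across the ring). The reactant is a pyrroline: a five-membered ring of one nitrogen and four carbons, with one carbon-carbon double bond, between C7 and C1. The ring nitrogen is bonded to C9 and to C4, both methylene carbons, which stand on either side of it. C9 is linked to C7, and C4 is linked to C1. C7 bears one hydrogen. C1 bears no hydrogen; its substituent is the oxazole ring, attached through the carbon that lies between the nitrogen and the oxygen of that ring. The hydrogens that leave are H9 on C9 and H4 on C4, one from each methylene carbon, and each of these carbons keeps its other hydrogen. Two bonds break, C9-H9 and C4-H4. One bond forms, H9-H4, and it makes the second product, dihydrogen, `[H][H]`. Within the ring, C9-C7 rises to a double bond and C1-C4 rises to a double bond, while C7-C1 drops to a single bond. The other product, `Cn1[cH:9][cH:7][c:1](-c2ncco2)[cH:4]1`, is a pyrrole, with C9 and C4 each now bearing a single hydrogen. On geometries from B3LYP-D3(BJ)/def2-SVP throughout: electronic energies in the gas phase, with barriers from the reactant at its lowest located minimum. Between B3LYP-D3(BJ)/def2-SVP and ωB97M-V/def2-TZVP this step's barrier moves by +2.3 kcal/mol: from 45.7 kcal/mol to 48.0 kcal/mol. Over 149 steps of the class, computed alike, that change has a median of +2.8 kcal/mol; its middle eight tenths run from +2.2 kcal/mol to +3.6 kcal/mol: this step lies inside that span. For a next step of this class computed alike: add the class's median to the barrier at B3LYP-D3(BJ)/def2-SVP and allow for 0.8 kcal/mol: so near the sum came to the barrier at ωB97M-V/def2-TZVP in eight of ten or more of these steps. Held against this step: the sum, 48.5 kcal/mol, lies 0.5 kcal/mol from the barrier at ωB97M-V/def2-TZVP, 48.0 kcal/mol: inside the allowance.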